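In the alkene `C[Si](C)(C)[C:3](C)=[CH2:4]`, C3 bears a trimethylsilyl group and a methyl group, and the double bond joins it to C4, a methylene end with two hydrogens and no substituent. The partner, diazomethane `[CH2:9]=[N+:7]=[N-:5]`, is a chain of three atoms: the methylene carbon C9, the central nitrogen N7 with a formal positive charge, and the terminal nitrogen N5 with a formal negative charge. The reaction as drawn is `[CH2:9]=[N+:7]=[N-:5].C[Si](C)(C)[C:3](C)=[CH2:4]>>C[Si](C)(C)[C@@:3]1(C)[CH2:9][N:7]=[N:5][CH2:4]1`. The chain has two ends, C9 and N5, and the alkene has two ends, C3 and C4, and two pairings are open to these four atoms. The one drawn here pairs C9 with the carbon that holds the silyl and methyl groups, and N5 with the methylene end. C9-C3 forms and N5-C4 forms in the same step, and at the saddle point the reacting atoms form a ring of five atoms. C9-N7 drops to a single bond, and C3-C4 drops to a single bond. The product `C[Si](C)(C)[C@@:3]1(C)[CH2:9][N:7]=[N:5][CH2:4]1` is a five-membered ring that runs from C3 through C9, N7, N5 and C4 back to C3. Its two nitrogens are joined by a double bond as drawn and carry no formal charge. C9 and C4 are now ring methylene groups, each bonded to one nitrogen and to C3. C3 is bonded to silicon, to the methyl carbon, to C9 and to C4, and carries no hydrogen.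

No structure was relaxed in a solvent: each number there rests on single points at the gas-phase geometries and is set against the gas phase; energies are electronic, at B3LYP-D3(BJ)/def2-SVP, the barrier counted from the complex of the two partners; 0.5 kcal/mol or less counts as about the same. For this ring closure the calculation finds a barrier of 18.4 kcal/mol in the gas phase. With the conductor-like model, acetonitrile lowers the barrier by 0.3 kcal/mol; toluene lowers it by 0.1 kcal/mol: both count as about the same as in the gas phase. With SMD, acetonitrile lowers the barrier by 0.8 kcal/mol; toluene lowers it by 0.3 kcal/mol: the second counts as about the same as in the gas phase. For each solvent the two continuum models, the conductor-like one and SMD, give barriers within 0.5 kcal/mol of each other. By charge is meant the IAO charge. The labelled atoms are C9, N7 and N5 of the diazo partner and C3 and C4 of the alkene; at them C9-C3 forms, N5-C4 forms, C9-N7 drops to a single bond, C3-C4 drops to a single bond, and N7-N5 is drawn double on both sides. At the transition state the labelled atoms bear 0.25 e less charge, signs aside, than at the reactant end of the path. Of every 100 steps computed alike whose labelled atoms bear over 0.10 e less charge, signs aside, at the transition state, acetonitrile in the conductor-like model lowers the barrier in 31, leaves it about the same in 36 and raises it in 33: this step is one of the 36 with about the same barrier; in SMD acetonitrile lowers this step's barrier.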